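Let us put the two molecules on the board and read them slowly before we do anything else. The diazo compound `CC[C:9](C)=[N+:5]=[N-:3]` has a methyl and an ethyl group on C9. That carbon is joined to N5, and N3 stands at the end of the chain of three atoms. The alkyne `CCOC[C:7]#[CH:6]` has a hydrogen on C6 and an ethoxymethyl chain on C7. These are the only groups on the reacting atoms, and everything we say next starts from them.

The two ends of the diazo unit, C9 and N3, must each find a carbon of the alkyne, and we can see two ways of doing that. We can join C9 to C6 and N3 to C7, which is the substituted carbon at nitrogen path: `CC[C:9](C)=[N+:5]=[N-:3].CCOC[C:7]#[CH:6]>>CCOC[C:7]1=[CH:6][C@@:9](C)(CC)[N:5]=[N:3]1`. Or we can join C9 to C7 and N3 to C6, which is the substituted carbon at carbon path: `CC[C:9](C)=[N+:5]=[N-:3].CCOC[C:7]#[CH:6]>>CCOC[C:7]1=[CH:6][N:3]=[N:5][C@@:9]1(C)CC`. Two bonds form on each path, and each product has a ring of five atoms. In both rings C9 keeps its methyl and ethyl groups, C9-N5 drops to a single bond, and C6-C7 drops from a triple to a double bond. What differs is the carbon neighbour of C9: in the substituted carbon at nitrogen product it is C6, with its hydrogen, and in the other product it is C7, with the ether chain.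

What can we say from the drawings alone? The forecaster reasoned that the diazo compound would react mainly through its filled orbital with the largest lobe on C9. The forecaster reasoned that the empty orbital of the alkyne would have its larger lobe on C6. That pairing should put C9 onto C6 and N3 onto C7. The forecaster argued that a bond from C9 to C7 would press the ether chain against the methyl and ethyl groups. The forecaster expected that the substituted carbon at nitrogen path would have the lower barrier. The forecaster reasoned that a small unconjugated chain would keep that preference clear but limited.

From here on, what follows is electronic energy at ωB97M-V/def2-TZVP on geometries from B3LYP-D3(BJ)/def2-SVP in the gas phase, with each barrier counted from the separated molecules, wherever nothing else is named. The blind forecast that the substituted carbon at nitrogen path would have the lower barrier holds: the barrier in electronic energy above the separated molecules at ωB97M-V/def2-TZVP//B3LYP-D3(BJ)/def2-SVP in the gas phase on the substituted carbon at carbon path, 12.1 kcal/mol, is higher than that on the substituted carbon at nitrogen path, 10.5 kcal/mol. On the size of the gap, the blind forecast of 2.5 kcal/mol for the gap by which the substituted carbon at nitrogen path would lie below the other, both barriers taken in electronic energy above the separated molecules at ωB97M-V/def2-TZVP//B3LYP-D3(BJ)/def2-SVP in the gas phase, came out 0.9 kcal/mol too large, which counts as a hit.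

Now we walk each path to its saddle point. The bond orders are of Wiberg's kind, in the IAO basis and the charges are IAO charges, at B3LYP-D3(BJ)/def2-SVP. On both paths the reacting atoms form a ring of five atoms at the transition state. The transition state is early in both paths. We draw the two new bonds of the pairing in which C9 meets C6: C9-C6 has made 29% of its change in bond order at the transition state of the substituted carbon at nitrogen path, and N3-C7 has made 20% of its change in bond order. Next comes the pairing in which C9 meets C7: C9-C7 has made 27% of its change in bond order at the transition state of the substituted carbon at carbon path, and N3-C6 has made 24% of its change in bond order. At the transition state of the substituted carbon at carbon path, C9-C7 and N3-C6 are about equally far along.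

With both saddle points drawn, we can write the verdict under them. The substituted carbon at nitrogen path is favoured over the substituted carbon at carbon path, of the paths computed, and the barrier in electronic energy above the separated molecules at ωB97M-V/def2-TZVP//B3LYP-D3(BJ)/def2-SVP in the gas phase of the substituted carbon at nitrogen path lies 1.6 kcal/mol below that of the substituted carbon at carbon path.

How does the charge sit on the reacting atoms at these two saddle points? We go atom by atom and begin at the diazo carbon, where the charge on C9 at the transition state of the substituted carbon at carbon path, 0.02 e, and that at the transition state of the substituted carbon at nitrogen path, 0.04 e, are about the same. For N3 the board has -0.13 e on N3 at the transition state of the substituted carbon at nitrogen path and -0.11 e on N3 at the transition state of the substituted carbon at carbon path. For C6 it has -0.26 e on C6 at the transition state of the substituted carbon at nitrogen path and -0.25 e on C6 at the transition state of the substituted carbon at carbon path. For C7 it has -0.08 e on C7 at the transition state of the substituted carbon at nitrogen path and -0.10 e on C7 at the transition state of the substituted carbon at carbon path.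

Turning from the saddle points to the two ring products, the reaction energy in electronic energy between the separate, relaxed molecules of the two sides at ωB97M-V/def2-TZVP//B3LYP-D3(BJ)/def2-SVP in the gas phase on the substituted carbon at carbon path, -61.7 kcal/mol, and that on the substituted carbon at nitrogen path, -60.9 kcal/mol, are about the same. One last comparison goes on the board: the barrier in electronic energy above the separated molecules at B3LYP-D3(BJ)/def2-SVP in the gas phase on the substituted carbon at nitrogen path, 7.2 kcal/mol, is lower than that on the substituted carbon at carbon path, 8.7 kcal/mol.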